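The opening thought on seeing `CC/[N:5]=[C:1](\C(C)C)[N:4](C)[C:8](C)=O>>CC[N:5](/[C:1](C(C)C)=[N:4]/C)[C:8](C)=O` is of the two nitrogens at the ends of the amidine. N4 carries a methyl group and N5 an ethyl group. C1 bears an isopropyl group on both sides of the arrow. On the left, the acetyl group is attached to N4 through its carbonyl carbon C8, and N5 is double-bonded to C1. On the right, the acetyl group is attached to N5 through the same carbon, and N4 is double-bonded to C1. The oxygen of the acetyl group stays double-bonded to C8 throughout the drawing. As drawn, from left to right, this step is a 1,3-shift of an acyl group between the two nitrogens of an amidine. Read from the two structures, C8-N5 forms and C8-N4 breaks, while C1-N5 drops to a single bond and N4-C1 rises to a double bond.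

The forecaster reasoned that these two ends would be electronically very similar. It expected reactant and product to lie close in energy. The forecaster concluded that the transition state should therefore stand near the midpoint of the path, and it expected a central transition state with the two carbon-nitrogen distances at C8 nearly equal. The forecaster pictured C8 as a tetrahedral-like carbon held between the two nitrogens. It expected the breaking C8-N4 bond to be clearly stretched. It expected the forming C8-N5 bond to be similar and perhaps marginally longer, since N5 would lose its double bond to C1 only partway. The forecaster reasoned that nothing external would take part in the step. The barrier was thought to come from the need to bend the acetyl group out of conjugation with N4 before it could regain conjugation with N5. The forecaster expected the carbonyl group to accept charge as the new bond formed, and it reasoned that this would hold the barrier down. The forecaster concluded with one figure for the barrier and one length for each of the two bonds at C8.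

The calculation then locates a transition state with a single imaginary frequency of 235i cm-1. How is the motion in that mode shared between the two bonds at C8? In the computed mode, of the stretching of the two forming and breaking bonds in the imaginary mode, C8-N5 makes up 65%.

The lengths come next, beginning with the bond that is to be broken. Its starting point is C8-N4 at 1.40 Å at the reactant end of the path. The optimised saddle point has C8-N4 at 1.66 Å at the transition state. The forecast of 1.90 Å for C8-N4 was 0.24 Å too long.

The incoming bond is the other half of the question. Here the same structure has C8-N5 at 1.74 Å. On this bond, the forecast of 1.93 Å for C8-N5 was 0.19 Å too long. C8-N5 at the transition state, 1.74 Å, is longer than C8-N4, 1.66 Å. The path then ends with C8-N5 at 1.39 Å at the product end of the path.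

Distances alone leave open how the electrons are shared out at this point, and the next measures speak to that. By bond order is meant the Wiberg bond order in the IAO basis, by charge the IAO charge, at B3LYP-D3(BJ)/def2-SVP. At C8 the computed structure carries a C8-N5 bond order of 0.56 at the transition state and a C8-N4 bond order of 0.65. Within the amidine unit stand an N4-C1 bond order of 1.40 and a C1-N5 bond order of 1.44.

The charges are best read atom by atom, each beside its own starting value. For the migrating carbon the calculation sets 0.43 e on C8 at the reactant end of the path beside 0.45 e on C8 at the transition state. The nitrogen that gives up the acetyl group has -0.18 e on N4 at the reactant end of the path and -0.22 e on N4 at the transition state. The nitrogen that receives it has -0.31 e on N5 at the reactant end of the path and -0.26 e on N5 at the transition state.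

How far along the path does the saddle point stand? C8-N5 has made 48% of its change in bond order, and C8-N4 has made 43% of its change in bond order. The two forming and breaking bonds have made 46% of their change in bond order on average, with a synchronicity of 0.94 at the transition state. The blind forecast that the transition state would be central holds: this is a central transition state.

Energies remain, and their convention comes now. Unless something else is named, an energy here is an electronic energy at ωB97M-V/def2-TZVP on geometries from B3LYP-D3(BJ)/def2-SVP in the gas phase, and a barrier is counted from the reactant at its lowest located minimum. The two ends of the step are separated by a reaction energy in electronic energy between the separate, relaxed molecules of the two sides at ωB97M-V/def2-TZVP//B3LYP-D3(BJ)/def2-SVP in the gas phase that comes to 0.1 kcal/mol. The climb between them comes out as a 29.8 kcal/mol barrier in electronic energy above the reactant at its lowest located minimum at ωB97M-V/def2-TZVP//B3LYP-D3(BJ)/def2-SVP in the gas phase. The blind forecast of 29.0 kcal/mol for the barrier in electronic energy above the reactant at its lowest located minimum at ωB97M-V/def2-TZVP//B3LYP-D3(BJ)/def2-SVP in the gas phase was 0.8 kcal/mol too low, which counts as a hit.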